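`C[Se][C@@H:3]1[O:4][O:2][O:7][CH2:8]1`

Which bonds have to break? Find C3-C8 and O2-O7 in the reaction as drawn: `C[Se][C@@H:3]1[O:4][O:2][O:7][CH2:8]1>>[O:7]=[CH2:8].C[Se]/[CH:3]=[O+:4]\[O-:2]`. As drawn, from left to right, this step is a cycloreversion of a primary ozonide to a carbonyl oxide and a carbonyl compound. What do you have on the left? A five-membered ring of C3, O4, O2, O7 and C8, with three oxygens in a row between the two carbons. C3 carries a hydrogen and a selenium atom, and that selenium carries a methyl group. C8 is a methylene carbon with two hydrogens. Now cut your two bonds. What comes away? O7 and C8 leave as formaldehyde, and O7-C8 rises to a double bond. On the other product side stands the carbonyl oxide, an open chain of C3, O4 and O2. There C3-O4 rises to a double bond, O4 bears a formal positive charge, and O2 bears a formal negative charge. Does any new bond join atoms that were apart? No: both double bonds stand between atoms already joined in the ring.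

The comparison is of electronic energies in the gas phase; each reaction energy is taken between the separate, relaxed molecules of the two sides; the geometries come from B3LYP-D3(BJ)/def2-SVP and stay the same at both levels. This step's reaction energy is -3.3 kcal/mol at B3LYP-D3(BJ)/def2-SVP and -7.7 kcal/mol at B3LYP-D3(BJ)/def2-TZVP, a shift of -4.4 kcal/mol. Over 31 counted steps of this class, the median shift is -5.3 kcal/mol and eight of ten fall between -6.1 kcal/mol and -4.4 kcal/mol; this step, one of those counted, lies at the upper end of that span. For a further step of this class, the class's rule gives that step's reaction energy at B3LYP-D3(BJ)/def2-TZVP as the one at B3LYP-D3(BJ)/def2-SVP less 5.3 kcal/mol; 0.9 kcal/mol is the margin (how far that span reaches from its median); such a margin covers the move from one level to the other and says nothing of the error left at the second. Applied to this step, the rule turns -3.3 kcal/mol into -8.6 kcal/mol (less 5.3 kcal/mol), against -7.7 kcal/mol at B3LYP-D3(BJ)/def2-TZVP, a gap of 0.9 kcal/mol, inside the margin.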